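`C/[CH:8]=[CH:1]/[CH-:3][N+:5](c1cccc(C(F)(F)F)c1)=[CH2:4]`

How long is the new C4-C8 bond at the saddle point of this step, and what does reaching that saddle point cost?

The step as drawn: `C/[CH:8]=[CH:1]/[CH-:3][N+:5](c1cccc(C(F)(F)F)c1)=[CH2:4]>>C[C@H:8]1[CH2:4][N:5](c2cccc(C(F)(F)F)c2)[CH:3]=[CH:1]1`.

As drawn, from left to right, this step is a 1,5-electrocyclisation of a C-vinyl azomethine ylide.

Reading the left side along the chain: C4 is a methylene end, double-bonded to the positively charged N5. N5 also carries the aryl ring, with its trifluoromethyl group at the meta position, and is joined to C3, which bears the formal negative charge. C3 is joined to C1, and C1 is double-bonded to C8, which carries the methyl group.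

The product is a five-membered ring. C4-C8 is the new bond that closes it. The drawing also moves the double bonds: N5-C4 drops to a single bond, C1-C8 drops to a single bond, and C3-C1 rises to a double bond.

So, the geometry at the top of the climb. The saddle point shows C4-C8 at 2.51 Å at the transition state, against C4-C8 at 1.55 Å at the product end of the path.

How far has the new bond come in electronic terms? Charges are IAO charges and bond orders are Wiberg bond orders in the IAO basis, at B3LYP-D3(BJ)/def2-SVP. The saddle point has a C4-C8 bond order of 0.42 at the transition state, and C4-C8 has made 30% of its change in bond order.

And the bonds along the chain? The same structure has an N5-C4 bond order of 1.24, a C1-C8 bond order of 1.43 and a C3-C1 bond order of 1.49.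

Where does this put the saddle point on the path? The transition state is early, and along the path the bonds change in one stage.

Do the two ends of the new bond carry different charges, and do these move on the way up? The path starts with C4 with a charge of -0.35 e at the reactant end of the path and C8 with a charge of -0.17 e. The saddle point has C4 with a charge of -0.31 e at the transition state and C8 with a charge of -0.15 e.

Now the cost. Unless something else is named, an energy here is an electronic energy at PBE0-D3(BJ)/def2-TZVP on geometries from B3LYP-D3(BJ)/def2-SVP in the gas phase and a barrier is counted from the reactant at its lowest located minimum. The calculation says that, on the geometries optimised at B3LYP-D3(BJ)/def2-SVP, the saddle point's and those of the minima on both sides, the barrier in electronic energy above the reactant at its lowest located minimum in the gas phase comes to 8.9 kcal/mol at B3LYP-D3(BJ)/def2-SVP, 8.5 kcal/mol at B3LYP-D3(BJ)/6-31G(d), 8.7 kcal/mol at M06-2X/6-311+G(d,p), 8.1 kcal/mol at ωB97X-D/def2-SVP and 8.3 kcal/mol at PBE0-D3(BJ)/def2-TZVP.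

Does a polar continuum medium change the picture? As for acetonitrile, going from the gas phase to the SMD (solvation model based on density) continuum model of acetonitrile at B3LYP-D3(BJ)/def2-SVP, in electronic energy, moves the barrier, counted from the reactant at its lowest located minimum, by 0.4 kcal/mol: the two values count as about the same.

Where does the step end? The five-membered ring comes out with a -46.8 kcal/mol reaction energy in electronic energy between the reactant and the product, each at its lowest located minimum at PBE0-D3(BJ)/def2-TZVP//B3LYP-D3(BJ)/def2-SVP in the gas phase.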